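How high is the barrier for this amide to turn? Begin with the drawing. `c1ccc2c(-c3cc4n[c:6]([N:3]([CH3:1])[C:2]([CH3:4])=[O:5])[cH:7]cc4[nH]3)n[nH]c2c1` Here C2 holds O5 and the methyl C4, and it is bonded to N3, which also holds the methyl C1 and the ring carbon C6. C6 belongs to a six-membered ring fused to a five-membered ring, and it sits between a ring nitrogen and C7. No bond forms or breaks: this is a turn around the bond from carbon to nitrogen in an N-aryl amide. The moving part is C2-N3, with the acetyl group on one end and the methyl and the ring system on the other. The origin of both geometries and energies is OrbMol v2, a neural network potential.

A forecaster saw the structures, the kind of step and a remark on the starting form, and no number. The forecaster traced the barrier to breaking the donation of the N3 lone pair into the carbonyl, and placed C6 on the oxygen side at the start, with the ring lying nearly coplanar with the amide, the hydrogen on C7 in weak contact with O5, and the ring nitrogen turned towards C1. That start looked well stabilised, so a strained beginning was not thought to shorten the climb much. The forecaster then judged the barrier lower than in a simple dialkyl amide, as the electron-poor ring already competed for the lone pair and weakened the amide's donation. At the top, the freed lone pair was pictured donating into that ring, while crowding among C4, C1 and the ring was thought to destabilise the start slightly. With no polar surroundings in the gas phase, nothing was thought to steady the start and add to the climb. The forecaster also had C2-N3 losing its partial double bond and approaching a single bond at the top, with N3 somewhat pyramidal.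

The zero is the starting form, in gas-phase electronic energy. The turn passes through a saddle point 12.7 kcal/mol above the start. The path started from a single starting conformer. The guess for the barrier, 14.5 kcal/mol, lay 1.8 kcal/mol too high. Just one of the two paths over the top was followed. End minus start is -0.1 kcal/mol, too little to call one the lower. OrbMol v2 mimics ωB97M-V in def2-TZVPD.

Follow the groups on N3 first. Before the turn C6 stands on the side of O5, and after the turn C1 does. At the transition state both groups on N3 lean toward O5, one on each face of the carbonyl plane. The torsion O5-C2-N3-C1 moves from about 170° before the turn to 69° in the transition state and to about 10° after the turn. The dihedral angle O5-C2-N3-C6 reads -72° in the transition structure, against about 5° before the turn and about 175° after the turn. The sum of the three bond angles at N3 reads about 345° at the transition state, against 359° before the turn and 358° after the turn.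

Now take the far end of N3. The group joined through N3-C6 turns as well. The tilt about N3-C6, counted from flat, reads about 25° at the saddle, against about 40° before the turn and about 70° after the turn. The ring thus starts out more tilted than in the forecaster's nearly coplanar picture.

The acetyl group comes next. Before the turn C2-O5 is 1.22 Å, at the saddle point 1.20 Å, after the turn 1.22 Å. C2-C4 is 1.51 Å before the turn, 1.50 Å in the transition state and 1.51 Å after the turn.

Last, read the moving bond itself. C2-N3 is 1.38 Å before the turn, 1.44 Å at the transition state and 1.37 Å after the turn. The guess for the axis at the saddle point, 1.45 Å, came out 0.01 Å too long.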